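Look first at what sits on the reacting atoms. In `CO[B:4](OC)[CH2:2]/[CH:9]=[CH:1]/C` the boron B4 carries two methoxy groups and the methylene carbon C2. C2 is joined to C9, and C9 is double-bonded to C1, which bears a methyl group. The partner is `C[CH:6]=[O:5]`, where C6 carries a methyl group and the double bond to O5. What must happen to reach `CO[B:4](OC)[O:5][C@@H:6](C)[C@@H:1](C)[CH:9]=[CH2:2]`? C1-C6 forms, B4-O5 forms and C2-B4 breaks. C9-C2 rises to a double bond, while C1-C9 drops to a single bond and O5-C6 drops to a single bond. At the transition state the reacting atoms form a ring of six atoms, in a boat shape.

How high would you put the climb with no computer at hand? The forecaster reasoned that the lone pairs of the methoxy groups feed the empty orbital on boron and would make it a weaker electrophile, which should push the barrier up. It thought the cyclic shift of bonds should still have a low intrinsic cost. The forecaster expected the substituents around the boat to eclipse one another, and it expected a prior association of the two molecules to repay part of the distortion. For the reaction energy, the forecaster argued that a strong boron-oxygen bond and a carbon-carbon single bond would be bought with a weaker carbon-boron bond and the carbonyl pi bond, so that the step should release energy.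

Now you need a convention: energies are given in electronic energy at ωB97M-V/def2-TZVP//B3LYP-D3(BJ)/def2-SVP in the gas phase, unless something else is named, and a barrier is counted from the separated molecules. For this saddle point the calculation finds a barrier of 12.1 kcal/mol in electronic energy above the separated molecules at ωB97M-V/def2-TZVP//B3LYP-D3(BJ)/def2-SVP in the gas phase. The blind forecast of 17.0 kcal/mol for the barrier in electronic energy above the separated molecules at ωB97M-V/def2-TZVP//B3LYP-D3(BJ)/def2-SVP in the gas phase lies 4.9 kcal/mol over the calculated value. On the energy of the whole step, the blind forecast of -30.0 kcal/mol for the reaction energy in electronic energy between the separate, relaxed molecules of the two sides at ωB97M-V/def2-TZVP//B3LYP-D3(BJ)/def2-SVP in the gas phase lies 12.0 kcal/mol over the calculated value.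

Is that the only number you can call the barrier? Walk through the kinds of energy with me. To begin, going from electronic energy to electronic energy with zero-point energy at B3LYP-D3(BJ)/def2-SVP in the gas phase raises the barrier, counted from the separated molecules, by 2.1 kcal/mol. Next, going from electronic energy to enthalpy at B3LYP-D3(BJ)/def2-SVP in the gas phase moves the barrier, counted from the separated molecules, by 0.7 kcal/mol, which counts as about the same. What does the free energy do? Here going from electronic energy to free energy (harmonic, 1 atm) at B3LYP-D3(BJ)/def2-SVP in the gas phase raises the barrier, counted from the separated molecules, by 17.2 kcal/mol. With the other treatment of the low modes, going from electronic energy to free energy (low modes after Grimme, 1 atm) at B3LYP-D3(BJ)/def2-SVP in the gas phase raises the barrier, counted from the separated molecules, by 16.5 kcal/mol. The standard state of a free energy for dissolved species is a fixed reference concentration for every species, in place of the fixed reference pressure used for a gas. With that change of standard state you arrive at a barrier of 26.7 kcal/mol in free energy (low modes after Grimme, 1 M) above the separated molecules at ωB97M-V/def2-TZVP//B3LYP-D3(BJ)/def2-SVP in the gas phase.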